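Student: What sits at the reacting atoms of this step, what changes between its two sides, and what can I carry over to a further step of the same kind?

Tutor: Begin with the groups on the reacting atoms in the drawing, `O=C1CC[N+:5](=[CH2:8])[N-:9]1.COC(=O)[CH:7]=[CH2:3]>>COC(=O)[C@@H:7]1[N:9]2C(=O)CC[N:5]2[CH2:8][CH2:3]1`. The step drawn here, read from left to right, is a 1,3-dipolar cycloaddition of an azomethine imine to an alkene. The azomethine imine is a five-membered ring that holds N5 and N9 side by side, with a carbonyl carbon bonded to N9 and two methylene carbons leading from that carbonyl carbon back to N5. N5 carries the formal positive charge and a double bond to C8, a methylene end outside the ring. N9 carries the formal negative charge. In the alkene, C7 bears one hydrogen and the methoxycarbonyl group, and C3 at the other end of the double bond is a methylene end. The right-hand side is one neutral bicyclic molecule. Two bonds form: C8-C3 and N9-C7. C8-N5 drops to a single bond, and C3-C7 drops to a single bond. The new five-membered ring holds N5, C8, C3, C7 and N9, and it shares both nitrogens with the original ring. C7 is now a stereocentre, bonded to N9, C3, the methoxycarbonyl group and its hydrogen.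

The geometries come from B3LYP-D3(BJ)/def2-SVP and stay the same at both levels; the comparison is of electronic energies in the gas phase; each reaction energy is taken between the separate, relaxed molecules of the two sides. The reaction energy of this step is -41.8 kcal/mol at B3LYP-D3(BJ)/def2-SVP, -32.5 kcal/mol at B3LYP-D3(BJ)/def2-TZVP; the shift is +9.3 kcal/mol. For this class (238 counted steps), the median shift is +8.8 kcal/mol and eight of ten fall between +8.0 kcal/mol and +10.1 kcal/mol; among those counted, this step lies inside that span. For a further step of this class, add 8.8 kcal/mol to the value at B3LYP-D3(BJ)/def2-SVP, and the result estimates that step's reaction energy at B3LYP-D3(BJ)/def2-TZVP, give or take 1.3 kcal/mol, as far as that span reaches from the median; the margin tells how well the one level can stand in for the other in this class, not how accurate either is. Worked on this step, -41.8 kcal/mol plus 8.8 kcal/mol makes -33.0 kcal/mol; at B3LYP-D3(BJ)/def2-TZVP the calculation gives -32.5 kcal/mol, 0.5 kcal/mol away, inside the margin. B3LYP-D3(BJ)/def2-TZVP puts this step's reaction energy too high: on the same geometries ωB97M-V/def2-TZVP gives -43.9 kcal/mol.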